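`C[C:4]1=[C:9](Cl)[CH2:1][O:8][C:3](=O)[CH2:2]1`

A: A methyl group sits on C4 and a chlorine on C9, the two ends of the ring double bond. C1 and C2 are ring methylene carbons, and C3 is the carbonyl carbon of the ester, bonded to the ring oxygen O8. As drawn: `C[C:4]1=[C:9](Cl)[CH2:1][O:8][C:3](=O)[CH2:2]1>>C[C:4]([C:9](Cl)=[CH2:1])=[CH2:2].O=[C:3]=[O:8]`.

B: Which bonds change?

A: C2-C3 and C1-O8 break, C2-C4, C9-C1 and O8-C3 each rise to a double bond, and C4-C9 drops to a single bond. As drawn, from left to right, this step is a retro-hetero-Diels-Alder loss of carbon dioxide from a 3,6-dihydro-2-pyranone to a diene.

B: What would someone working from the structures alone have said?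

A: The forecaster reasoned that the methyl group and the chlorine would lower the barrier only slightly. It reasoned, mistakenly, that the barrier should lie above those of retro-cycloadditions of cyclohexene, because carbon dioxide would be a very poor partner in the forward cycloaddition; in fact the stability that makes carbon dioxide a poor partner generally makes it easier to expel than a simple alkene. It expected carbon dioxide and the conjugated diene to outweigh the loss of two sigma bonds. It reasoned that the strongly bonded ester linkage would keep that gain small and the step downhill.

B: Now the calculation.

A: One convention comes ahead of any number: unless something else is named, an energy here is an electronic energy at ωB97M-V/def2-TZVP on geometries from B3LYP-D3(BJ)/def2-SVP in the gas phase, and a barrier is counted from the reactant at its lowest located minimum. The calculation gives a 46.1 kcal/mol barrier in electronic energy above the reactant at its lowest located minimum at ωB97M-V/def2-TZVP//B3LYP-D3(BJ)/def2-SVP in the gas phase. The blind forecast of 40.0 kcal/mol for the barrier in electronic energy above the reactant at its lowest located minimum at ωB97M-V/def2-TZVP//B3LYP-D3(BJ)/def2-SVP in the gas phase lies 6.1 kcal/mol under the calculated value.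

B: And with nuclear motion included?

A: The first correction gives a 43.5 kcal/mol barrier in electronic energy with zero-point energy above the reactant at its lowest located minimum at ωB97M-V/def2-TZVP//B3LYP-D3(BJ)/def2-SVP in the gas phase. Then the calculation has a 44.2 kcal/mol barrier in free energy (harmonic, 1 atm) above the reactant at its lowest located minimum at ωB97M-V/def2-TZVP//B3LYP-D3(BJ)/def2-SVP in the gas phase.

B: What does the treatment of low modes after Grimme do, and what of the standard state?

A: It places each vibration's entropy between that of a harmonic oscillator and that of a free rotor, the softer the vibration the closer to the rotor, while zero-point energy and enthalpy stay harmonic. With that treatment and the other standard state, the calculation yields a 43.8 kcal/mol barrier in free energy (low modes after Grimme, 1 M) above the reactant at its lowest located minimum at ωB97M-V/def2-TZVP//B3LYP-D3(BJ)/def2-SVP in the gas phase.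

B: Keep the geometries and change the method.

A: With the saddle point and the minima on both sides kept as optimised at B3LYP-D3(BJ)/def2-SVP, the barrier in electronic energy above the reactant at its lowest located minimum in the gas phase comes to 41.3 kcal/mol at B3LYP-D3(BJ)/def2-SVP, 48.0 kcal/mol at M06-2X/def2-TZVP, 46.7 kcal/mol at PBE0-D3(BJ)/def2-SVP, 44.0 kcal/mol at PBE0-D3(BJ)/def2-TZVP and 46.1 kcal/mol at ωB97M-V/def2-TZVP.

B: A continuum model?

A: Going from the gas phase to a conductor-like polarizable continuum model of acetonitrile at B3LYP-D3(BJ)/def2-SVP, in electronic energy, lowers the barrier, counted from the reactant at its lowest located minimum, by 2.9 kcal/mol.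

B: Where does the step lead?

A: The calculation has a reaction energy of 0.8 kcal/mol in electronic energy between the minima at the two ends of the path at ωB97M-V/def2-TZVP//B3LYP-D3(BJ)/def2-SVP in the gas phase. The blind forecast of -8.0 kcal/mol for the reaction energy in electronic energy between the separate, relaxed molecules of the two sides at ωB97M-V/def2-TZVP//B3LYP-D3(BJ)/def2-SVP in the gas phase lies 10.3 kcal/mol under the calculated value.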